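Let's start with what the two paths have in common, and that is the whole set of bonds that change. Take the starting ring, `C[C@H:9]1[C:7](=O)[O:4][CH2:5][CH:2]=[C:3]1Cl`, and walk round it with me. From C9, which carries the methyl group, you step to the carbonyl carbon C7, then to the ring oxygen O4, then to the methylene carbon C5, then to C2, then to C3, which carries the chlorine, and back to C9. The ring as drawn has six members, and an ester group is built into it.

What has to happen for carbon dioxide to leave? You have to cut the ring in two places: C9-C7 breaks and C5-O4 breaks. Now look at what those two cuts leave behind. In the departing fragment, O4-C7 rises to a double bond. In the carbon chain that stays, C9-C3 rises to a double bond, C2-C5 rises to a double bond, and C3-C2 drops to a single bond. The methyl group stays on C9 and the chlorine stays on C3. Both paths make all of these changes in the same step, and you can read them off the labelled reaction: `C[C@H:9]1[C:7](=O)[O:4][CH2:5][CH:2]=[C:3]1Cl>>C/[CH:9]=[C:3](\Cl)[CH:2]=[CH2:5].O=[C:7]=[O:4]`.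

Where, then, is the fork? It lies at the double bond between C9 and C3 in the diene. The Z-alkene path ends in `C=C/C(Cl)=C/C` and the E-alkene path ends in `C=C/C(Cl)=C\C`, each beside carbon dioxide. The second reaction, labelled, is `C[C@@H:9]1[C:7](=O)[O:4][CH2:5][CH:2]=[C:3]1Cl>>C/[CH:9]=[C:3](/Cl)[CH:2]=[CH2:5].O=[C:7]=[O:4]`. Compare the two starts as well: `C[C@H:9]1[C:7](=O)[O:4][CH2:5][CH:2]=[C:3]1Cl` and `C[C@@H:9]1[C:7](=O)[O:4][CH2:5][CH:2]=[C:3]1Cl` are drawn with opposite configuration at C9, but they are simply mirror images, and either enantiomer can take either path.

That leaves you with three open questions. At each transition state, which of the two breaking bonds has come further? How high is each barrier? And what separates the two transition states?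

Before we talk about progress, one convention: the bond orders are of Wiberg's kind, in the IAO basis and the charges are IAO charges, at B3LYP-D3(BJ)/def2-SVP.

Follow the Z-alkene path up to its transition state and look at the two bonds being cut. C5-O4 is further along than C9-C7 at the Z-alkene transition state. The calculation assigns this structure a synchronicity of 0.71 at the Z-alkene transition state.

Now do the same walk along the E-alkene path, with the same two bonds in view. At the E-alkene transition state, C5-O4 is further along than C9-C7. The optimised structure here has a synchronicity of 0.66 at the E-alkene transition state.

Where do these two saddle points stand between the start and the products? The transition state is central in both paths.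

Now for the heights, and you need the convention for those too: barriers are counted from the reactant at its lowest located minimum; unless something else is named they are given in electronic energy, in the gas phase, at ωB97M-V/def2-TZVP//B3LYP-D3(BJ)/def2-SVP. So how high are the two barriers? From the E-alkene path to the Z-alkene path the barrier in electronic energy above the reactant at its lowest located minimum at ωB97M-V/def2-TZVP//B3LYP-D3(BJ)/def2-SVP in the gas phase goes down by 6.9 kcal/mol, from 50.2 kcal/mol to 43.3 kcal/mol. With both barriers in front of you, the Z-alkene path is favoured over the E-alkene path, of the paths computed.

What separates the two transition states, then? Start with the bonds being cut and the atoms at their ends, and put the two structures side by side. The two paths are about the same in the mean share of their change in bond order that the two breaking bonds have made, the charge on C9, the charge on C5, the charge on O4 and the charge on C7, all at the transition state. What you have left to compare between them are the two synchronicity values from our walk.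

Next, step away from the saddle points and look at the separated molecules on the far side of each path. The reaction energy in electronic energy between the separate, relaxed molecules of the two sides at ωB97M-V/def2-TZVP//B3LYP-D3(BJ)/def2-SVP in the gas phase on the Z-alkene path, -0.8 kcal/mol, is lower than that on the E-alkene path, 1.1 kcal/mol.

One last look at the barriers, this time at the level used for the geometries, and you can judge for yourself how the gap sits beside the one you have already seen. The barrier in electronic energy above the reactant at its lowest located minimum at B3LYP-D3(BJ)/def2-SVP in the gas phase on the Z-alkene path, 37.4 kcal/mol, is lower than that on the E-alkene path, 44.1 kcal/mol.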